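`N#Cc1cccc([N+:3]#[C-:5])c1.CS[c:4]1[n:6][n:7][c:11](SC)[n:2][n:1]1`

Each of the ring carbons C4 and C11 of the tetrazine carries a methylthio group. The isocyanide carbon C5 is bound to N3, and N3 bears an aryl ring with a cyano group on it. The step as drawn is `N#Cc1cccc([N+:3]#[C-:5])c1.CS[c:4]1[n:6][n:7][c:11](SC)[n:2][n:1]1>>CS[C@:4]12[C:5](=[N:3]c3cccc(C#N)c3)[C@:11](SC)([N:7]=[N:6]1)[N:2]=[N:1]2`.

As drawn, from left to right, this step is a [4+1] cycloaddition of an isocyanide to a 1,2,4,5-tetrazine.

What changes in the drawing? Two bonds form, C5-C4 and C5-C11, and both end on C5.

What might one expect from these structures? The forecaster reasoned that the methylthio groups should slightly blunt the attack on the ring. It expected the cyano group to lower the nucleophilicity of C5. The forecaster argued that bringing the linear isocyanide down onto the ring should cost distortion. It expected these effects to push the barrier upward.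

And the energy of the whole step? The forecaster reasoned that two new carbon-carbon bonds should outweigh the loss of the ring's stabilization. It also thought the change from an isocyanide triple bond to an imine double bond favourable. Against this it pictured a cost in the small cage with its two azo linkages. It concluded that the step should be downhill.

How high is the climb? The level is ωB97M-V/def2-TZVP//B3LYP-D3(BJ)/def2-SVP in the gas phase, the energies are given in electronic energy and a barrier is counted from the separated molecules, unless something else is named. The calculation gives a barrier that comes to 20.4 kcal/mol in electronic energy above the separated molecules at ωB97M-V/def2-TZVP//B3LYP-D3(BJ)/def2-SVP in the gas phase. The blind forecast of 27.0 kcal/mol for the barrier in electronic energy above the separated molecules at ωB97M-V/def2-TZVP//B3LYP-D3(BJ)/def2-SVP in the gas phase turned out 6.6 kcal/mol too high.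

What becomes of that number in other kinds of energy? Zero-point energy brings a barrier that comes to 20.8 kcal/mol in electronic energy with zero-point energy above the separated molecules at ωB97M-V/def2-TZVP//B3LYP-D3(BJ)/def2-SVP in the gas phase. The enthalpy of activation is the heat taken up at constant pressure in going from the separated molecules to the saddle point. Next stands a barrier that comes to 20.7 kcal/mol in enthalpy above the separated molecules at ωB97M-V/def2-TZVP//B3LYP-D3(BJ)/def2-SVP in the gas phase. Free energy brings a barrier that comes to 31.0 kcal/mol in free energy (harmonic, 1 atm) above the separated molecules at ωB97M-V/def2-TZVP//B3LYP-D3(BJ)/def2-SVP in the gas phase. The treatment of the low modes yields a barrier that comes to 33.9 kcal/mol in free energy (low modes after Grimme, 1 atm) above the separated molecules at ωB97M-V/def2-TZVP//B3LYP-D3(BJ)/def2-SVP in the gas phase. A change of standard state leaves a barrier that comes to 29.1 kcal/mol in free energy (harmonic, 1 M) above the separated molecules at ωB97M-V/def2-TZVP//B3LYP-D3(BJ)/def2-SVP in the gas phase. Both treatments at once arrive at a barrier that comes to 32.0 kcal/mol in free energy (low modes after Grimme, 1 M) above the separated molecules at ωB97M-V/def2-TZVP//B3LYP-D3(BJ)/def2-SVP in the gas phase.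

What do other functionals say on the same geometries? With the saddle point and the minima on both sides kept as optimised at B3LYP-D3(BJ)/def2-SVP, the barrier in electronic energy above the separated molecules in the gas phase comes to 17.1 kcal/mol at B3LYP-D3(BJ)/def2-SVP, 15.3 kcal/mol at B3LYP-D3(BJ)/6-31G(d), 21.5 kcal/mol at M06-2X/def2-TZVP, 19.1 kcal/mol at ωB97X-D/6-311+G(d,p) and 20.4 kcal/mol at ωB97M-V/def2-TZVP.

Solvent models come last. At B3LYP-D3(BJ)/def2-SVP, in electronic energy, the SMD (solvation model based on density) continuum model of acetonitrile in place of the gas phase moves the barrier, counted from the separated molecules, by 0.4 kcal/mol: the two values count as about the same, while at B3LYP-D3(BJ)/def2-SVP, in electronic energy, the SMD (solvation model based on density) continuum model of toluene in place of the gas phase raises the barrier, counted from the separated molecules, by 1.6 kcal/mol.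

Where does the step lead? The path shows a 7.3 kcal/mol reaction energy in electronic energy between the minima at the two ends of the path at ωB97M-V/def2-TZVP//B3LYP-D3(BJ)/def2-SVP in the gas phase. The calculation finds a -2.9 kcal/mol reaction energy in electronic energy between the separate, relaxed molecules of the two sides at ωB97M-V/def2-TZVP//B3LYP-D3(BJ)/def2-SVP in the gas phase. The blind forecast of -13.0 kcal/mol for the reaction energy in electronic energy between the separate, relaxed molecules of the two sides at ωB97M-V/def2-TZVP//B3LYP-D3(BJ)/def2-SVP in the gas phase turned out 10.1 kcal/mol too low.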